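The bonds to be broken stand in the labelled reaction `O=[S:2]1(=O)[CH2:5][CH:4]=[C:7](Cl)[C@H:9]1c1ccccc1>>O=[S:2]=O.Cl/[C:7]([CH:4]=[CH2:5])=[CH:9]/c1ccccc1`: C5-S2 and C9-S2 both break, and the sulfur atom S2 leaves the ring with its two oxygen atoms as sulfur dioxide. No bond forms between atoms that are unbonded in the reactant. The reactant is a five-membered ring of one sulfur atom and four carbon atoms. S2 carries two oxygen atoms, each drawn with a double bond, and is joined to a methylene carbon, C5, and to a methine carbon, C9. C9 is a stereogenic centre, with its configuration specified in the drawing, and bears a phenyl group and one hydrogen atom. Next to C9 stands C7, which bears a chlorine atom and is drawn double-bonded to C4, and C4 bears one hydrogen atom and links C7 to C5. In the open-chain diene that remains, C4-C7 drops to a single bond, C5-C4 rises to a double bond, and C7-C9 rises to a double bond. The new C7-C9 double bond is stereogenic, and it is drawn with the chlorine atom and the phenyl group on opposite sides. A card (a summary in numbers, counted over reactions of one class) of this reaction's class rests on 36 reactions that we have computed ourselves; each is, as drawn, a cheletropic loss of sulfur dioxide from a 3-sulfolene to a diene; without exception they start from a 2-methyl-3-sulfolene with a group at position 3, or a 2-phenyl-3-sulfolene with a group at position 3 or 4; where a reaction has more than one path, the card counts the one that forms the new stereogenic double bond in the (E) form. The setting: electronic energy, ωB97M-V/def2-TZVP//B3LYP-D3(BJ)/def2-SVP, the gas phase; a barrier is measured from the minimum at the reactant end of the path. The card's barriers: median 36.9 kcal/mol; eight in ten from 29.6 kcal/mol to 38.4 kcal/mol. As an estimate for a member left out, the median of the others has a mean absolute error of 2.7 kcal/mol; for 53% of the members it lies within two kcal/mol. The card's estimate for this reaction, made without it, comes to 36.9 kcal/mol. This reaction's calculated barrier is 34.7 kcal/mol. The range of eight in ten of the card's barriers has this one inside it. The estimate is 2.2 kcal/mol too high; this miss is about as large as the card's mean error, 2.7 kcal/mol. The two breaking bonds go by length on the card: the shorter of each reaction with the shorter ones, the longer with the longer; at the saddle point, for the shorter breaking bond (C5-S2 here) the card's middle eight tenths run from 2.13 Å to 2.29 Å, the card's estimate is 2.22 Å, the calculated length 2.30 Å; for the longer breaking bond (C9-S2 here) the card's middle eight tenths run from 2.41 Å to 2.49 Å, the card's estimate is 2.46 Å, the calculated length 2.41 Å.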